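`C=[C:7]=[O:9].C[C:2](F)=[C:6]=O`

When ketene, `C=[C:7]=[O:9]`, adds to a second ketene that bears a methyl group and one varied group on C2, which quantities change from member to member along with the barrier?

Start with the groups on the reacting atoms. In every member, C7 is the central carbon of `C=[C:7]=[O:9]`: it holds a methylene end on one side and O9 on the other, and it bears nothing else. O9 is the terminal oxygen of that molecule. The other partner is a ketene as well, shown with its labels for the fluoro member as `C[C:2](F)=[C:6]=O`. Its central carbon, C6, holds an oxygen atom on one side and C2 on the other, and it too bears nothing else. All the variation sits on C2, directly on a reacting atom. C2 carries a methyl group in all five members and one further group: fluoro in `CC(F)=C=O`, isopropyl in `CC(=C=O)C(C)C`, chloro in `CC(Cl)=C=O`, methyl in `CC(C)=C=O` and methoxy in `COC(C)=C=O`.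

The change itself is the same throughout, written here for the fluoro member: `C=[C:7]=[O:9].C[C:2](F)=[C:6]=O>>C=[C:7]1[O:9][C:6](=O)[C@@:2]1(C)F`. Two bonds form in each member. C2-C7 joins the substituted end of one ketene to the central carbon of the other, and C6-O9 joins the central carbon of the substituted ketene to the oxygen atom of the parent one. C2-C6 drops to a single bond, and C7-O9 drops to a single bond.

The product, `C=[C:7]1[O:9][C:6](=O)[C@@:2]1(C)F` for the fluoro member, holds a four-membered ring of three carbon atoms and one oxygen atom. In that ring C2 is bonded to C6 and C7, and O9 bridges C6 and C7. C6 keeps its doubly bonded oxygen outside the ring as a carbonyl group, and C7 keeps its methylene end outside the ring as well. C2 ends with four single bonds: two in the ring, one to the methyl group and one to the varied group. Four of the products carry a stereocentre at C2 as drawn. In `C=[C:7]1[O:9][C:6](=O)[C:2]1(C)C` C2 bears two methyl groups, and none is drawn.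

The members fall into three sets by the atom that the varied group places on C2. That atom is carbon in the methyl and isopropyl members, oxygen in the methoxy member and a halogen in the fluoro and chloro members. The isopropyl group has two further methyl groups on its attached carbon, the methoxy group has one methyl group behind its oxygen, and the fluoro and chloro groups are single atoms.

The open questions are these. How high is the barrier in each member? Does the reaction energy change with it? And what do the bonds look like at the transition state?

Energies come first: energies are given in electronic energy at ωB97M-V/def2-TZVP//B3LYP-D3(BJ)/def2-SVP in the gas phase, unless something else is named, and a barrier is counted from the separated molecules. Among the barriers, the lowest barriers in electronic energy above the separated molecules at ωB97M-V/def2-TZVP//B3LYP-D3(BJ)/def2-SVP in the gas phase in the series are about the same: 14.7 kcal/mol for the methoxy member and 15.4 kcal/mol for the fluoro member. Beside these, the barrier in electronic energy above the separated molecules at ωB97M-V/def2-TZVP//B3LYP-D3(BJ)/def2-SVP in the gas phase for the isopropyl member, 18.5 kcal/mol, and that for the chloro member, 19.3 kcal/mol, are about the same. The member with two methyl groups on C2 has a barrier of 18.2 kcal/mol in electronic energy above the separated molecules at ωB97M-V/def2-TZVP//B3LYP-D3(BJ)/def2-SVP in the gas phase for the methyl member. Across the five members the calculation gives a range of 4.6 kcal/mol between the lowest and the highest value of the barrier in electronic energy above the separated molecules at ωB97M-V/def2-TZVP//B3LYP-D3(BJ)/def2-SVP in the gas phase in the series. Alongside it stands a range of 5.8 kcal/mol between the lowest and the highest value of the barrier in electronic energy above the separated molecules at B3LYP-D3(BJ)/def2-SVP in the gas phase in the series.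

The first quantity to ask about is the reaction energy. In rising order of the reaction energy in electronic energy between the separate, relaxed molecules of the two sides at ωB97M-V/def2-TZVP//B3LYP-D3(BJ)/def2-SVP in the gas phase: the fluoro member, -39.3 kcal/mol, and the methoxy member, -39.0 kcal/mol, about the same; the chloro member, -32.7 kcal/mol; the isopropyl member, -31.5 kcal/mol, and the methyl member, -31.4 kcal/mol, about the same. Does the reaction energy go along with the barrier here?

Among the five members, in six of the seven pairs that differ in both, the lower barrier in electronic energy above the separated molecules at ωB97M-V/def2-TZVP//B3LYP-D3(BJ)/def2-SVP in the gas phase goes with the lower reaction energy between the separate, relaxed molecules of the two sides, in the other one with the higher.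

Now to the bonds at the transition state: the bond orders are of Wiberg's kind, in the IAO basis, at B3LYP-D3(BJ)/def2-SVP. Take C2-C7, the new bond at the carbon that holds the varied group. How far has it come in each member? In rising order of the share of its change in bond order that C2-C7 has made at the transition state: the methoxy member, 46%; the fluoro member, 55%, and the chloro member, 57%, about the same; the isopropyl member, 63%, and the methyl member, 67%, about the same. Does this share go along with the barrier?

Among the five members, in five of the six pairs that differ in both, the lower barrier in electronic energy above the separated molecules at ωB97M-V/def2-TZVP//B3LYP-D3(BJ)/def2-SVP in the gas phase goes with the smaller share of its change in bond order that C2-C7 has made at the transition state, in the other one with the larger; in one further pair the barrier differs though that share does not.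

Then the other new bond, C6-O9, at the carbon that carries no varied group. How far has this one come? C6-O9 stands at 11% of its change in bond order at the transition state of the fluoro member, C6-O9 stands at 13% of its change in bond order at the transition state of the isopropyl member and C6-O9 stands at 11% of its change in bond order at the transition state of the chloro member. Likewise, C6-O9 stands at 13% of its change in bond order at the transition state of the methyl member, and C6-O9 stands at 12% of its change in bond order at the transition state of the methoxy member.

Which of the two new bonds stands further on in each member? C2-C7 is further along than C6-O9 at the transition state of the fluoro member, at the transition state of the isopropyl member, C6-O9 is less advanced than C2-C7, and C2-C7 is further along than C6-O9 at the transition state of the chloro member. In the remaining two, at the transition state of the methyl member, C6-O9 is less advanced than C2-C7, and C2-C7 is further along than C6-O9 at the transition state of the methoxy member.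

What do the two forming bonds come to as a pair? On average the two forming bonds stand at 33% of their change in bond order at the transition state of the fluoro member, on average the two forming bonds stand at 38% of their change in bond order at the transition state of the isopropyl member, and on average the two forming bonds stand at 34% of their change in bond order at the transition state of the chloro member. For the remaining two, on average the two forming bonds stand at 40% of their change in bond order at the transition state of the methyl member, and on average the two forming bonds stand at 29% of their change in bond order at the transition state of the methoxy member. Does this mean share go along with the barrier?

Among the five members, in three of the four pairs that differ in both, the lower barrier in electronic energy above the separated molecules at ωB97M-V/def2-TZVP//B3LYP-D3(BJ)/def2-SVP in the gas phase goes with the smaller mean share of their change in bond order that the two forming bonds have made at the transition state, in the other one with the larger; in three further pairs the barrier differs though that share does not.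

The next question concerns how evenly the bonds change. In rising order of the synchronicity at the transition state: the chloro member, 0.33, and the fluoro member, 0.33, and the methyl member, 0.33, and the isopropyl member, 0.34, about the same; the methoxy member, 0.41. Where does the transition state stand between the two sides of the reaction? The transition state is early in all five members.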